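The ring of atoms in which the bonds change can be traced on the labelled reaction `CCC/[CH:5]=[CH:9]/[O:2][CH2:4][C:8]#[CH:6]>>CCC[C@H:5]([CH:6]=[C:8]=[CH2:4])[CH:9]=[O:2]`: at the saddle point it has six atoms, C5, C9, O2, C4, C8 and C6.

As drawn, from left to right, this step is a propargyl Claisen-type [3,3]-sigmatropic rearrangement to an allene.

What is the reactant? It is an ether with O2 between two carbon chains. On one side, O2 is bonded to C9, and C9 is doubly bonded to C5. On the other side, O2 is bonded to the methylene carbon C4, and C4 is bonded to C8, which is joined by a triple bond to the terminal carbon C6. Read along the reacting atoms, the reactant is an open chain running C5, C9, O2, C4, C8, C6.

What is the product? It is an aldehyde and an allene in one molecule. C9 and O2 make up the aldehyde group. C6, C8 and C4 make up the allene, which ends in the methylene carbon C4. C5 links these two units and is a stereocentre, drawn with a single defined configuration.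

Which bonds form and which break? One bond forms: C5-C6 joins the two ends of the chain. One bond breaks: O2-C4, the bond in the middle of the chain, is lost, and the oxygen leaves the propargyl unit.

Which bonds change their order? C9-O2 rises to a double bond, and so does C4-C8. C5-C9 drops to a single bond. C8-C6, a triple bond in the reactant, is a double bond in the product.

What do the reacting atoms carry? C5 bears the propyl chain and one hydrogen, and the propyl chain stays on C5 in the product. That chain is the one substituent on the six atoms other than hydrogen. C9 and C6 each bear one hydrogen, C4 bears two, and C8 and O2 bear none.

Energies are electronic, at B3LYP-D3(BJ)/def2-SVP in the gas phase, counted from the minimum at the reactant end of the path; how far a bond has come means the share made of its change in Wiberg bond order between the path's two ends. This step's barrier is 25.7 kcal/mol and its reaction energy -22.8 kcal/mol. The saddle point has C5-C6 at 2.16 Å (bond order 0.35) and O2-C4 at 1.76 Å (bond order 0.55).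

On the mean the two forming and breaking bonds have come 39% of their way at the saddle point; the 150 steps of its class computed alike show a median of 39%, eight of ten between 32% and 40%: this step lies at that median. These steps split at their median reaction energy, -23.1 kcal/mol: the more downhill half has its saddle points at a median of 37%, the other half at 40%: in this class the bonds have come less far at the saddle points of the more downhill steps; this step is of the less downhill half. Three classes computed alike, in the order of their median reaction energies, each with that median and with the median of how far the bonds have come at its saddle points: a 1,3-dipolar cycloaddition of a nitrile ylide to an imine, 34 steps: -56.4 kcal/mol, 26%; this step's class, 150 steps: -23.1 kcal/mol, 39%; a 1,3-borotropic shift of an allylboron compound, 142 steps: +4.5 kcal/mol, 54%. Eight of ten or more of the steps of this step's class keep within 7 points of its median; allow for as much on a next step of the class; less far the more downhill that next step is.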